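`CC(=O)/[CH:9]=[N+:4](/C)[O-:5].O=C/[CH:6]=[CH:3]/C(F)(F)F`

Five atoms make up the ring in which the bonds change: C9, N4 and O5 from one molecule, C6 and C3 from the other. Trust the drawing for that much. The reaction as drawn is `CC(=O)/[CH:9]=[N+:4](/C)[O-:5].O=C/[CH:6]=[CH:3]/C(F)(F)F>>CC(=O)[C@@H:9]1[N:4](C)[O:5][C@@H:3](C(F)(F)F)[C@@H:6]1C=O`. The step drawn here, read from left to right, is a 1,3-dipolar cycloaddition of a nitrone to an alkene.

Read each side for itself. In `CC(=O)/[CH:9]=[N+:4](/C)[O-:5]`, C9 carries the acetyl group and a double bond to N4, N4 carries a methyl group and a positive charge, and O5, bonded to N4, carries a negative charge. In `O=C/[CH:6]=[CH:3]/C(F)(F)F`, C6 carries the formyl group, C3 carries the trifluoromethyl group, and a double bond joins C6 to C3. The product `CC(=O)[C@@H:9]1[N:4](C)[O:5][C@@H:3](C(F)(F)F)[C@@H:6]1C=O` holds a five-membered ring, and walking round it gives C9, N4, O5, C3, C6 and back to C9. N4 keeps its methyl group, and the acetyl, formyl and trifluoromethyl groups stay on C9, C6 and C3.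

Now count what the drawing demands. Two bonds form, C9-C6 and O5-C3. C9-N4 drops to a single bond, and C6-C3 drops to a single bond. N4-O5 is drawn single on both sides. The transition state is the exo one, with the formyl group as the reference. That is all a drawing can vouch for; everything from here on rests on the calculation.

Every number needs its terms stated: here the level is B3LYP-D3(BJ)/def2-SVP in the gas phase, energies are told in electronic energy and a barrier is measured from the complex of the two partners, save where something else is named. For the bonds, the bond orders are of Wiberg's kind, in the IAO basis and the charges are IAO charges.

Where does the transition state lie? The transition state comes at 59% of the stretch of the path in which the bonds change. Look at C9-C6 and O5-C3 there: at 59% of the stretch of the path in which the bonds change, the electronic energy at B3LYP-D3(BJ)/def2-SVP in the gas phase is 12.2 kcal/mol above the complex of the two partners, with C9-C6 at 2.32 Å (bond order 0.31), O5-C3 at 1.88 Å (0.48).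

How high is the barrier there? The calculation gives a barrier of 12.2 kcal/mol at B3LYP-D3(BJ)/def2-SVP in the gas phase, in electronic energy, above the complex of the two partners. Beside it stands a barrier of 14.8 kcal/mol at ωB97M-V/def2-TZVP//B3LYP-D3(BJ)/def2-SVP in the gas phase, in electronic energy, above the complex of the two partners.

Is this saddle point early, central or late, judged by the two forming bonds? At the transition state the two forming bonds stand, on average, at 42% of their change in bond order; under 40% counts as early and over 60% as late, so it is central; the per cent of the stretch measures something else, the place on the way. The path has a single stage.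

Beyond the transition state, what do C9-C6 and O5-C3 look like? At 98% of the stretch of the path in which the bonds change, the electronic energy at B3LYP-D3(BJ)/def2-SVP in the gas phase is 9.2 kcal/mol below the complex of the two partners, with C9-C6 at 1.70 Å (bond order 0.85), O5-C3 at 1.46 Å (0.91). From the point at 98% of that stretch the energy has 8.9 kcal/mol yet to fall to the minimum at the product end of the path. The step has a -18.1 kcal/mol reaction energy at B3LYP-D3(BJ)/def2-SVP in the gas phase, in electronic energy, between the minima at the two ends of the path.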